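Start with what sits on the reacting atoms in `CC[C:4]#[N+:6][CH2-:9].C/[N:7]=[CH:2]/CC(F)(F)F>>CC[C:4]1=[N:6][CH2:9][N:7](C)[C@@H:2]1CC(F)(F)F`. In the first molecule, C4 bears an ethyl group and C9 is a methylene end, with N6 between them. In the second, C2 bears a hydrogen and a trifluoroethyl group, while N7 bears a methyl group. As drawn, from left to right, this step is a 1,3-dipolar cycloaddition of a nitrile ylide to an imine. What are the two molecules on the left? The ylide `[CH2-:9][N+:6]#[C:4]CC` has a triple bond from C4 to N6, a formal positive charge on N6 and a formal negative charge on C9. The imine `C/[N:7]=[CH:2]/CC(F)(F)F` is neutral, with a double bond joining C2 and N7. And on the right? One neutral molecule stands there, `CC[C:4]1=[N:6][CH2:9][N:7](C)[C@@H:2]1CC(F)(F)F`, built on a five-membered ring of three carbons and two nitrogens. Which bonds are new? C4-C2 forms, joining the carbon of the ylide's triple bond to the imine carbon. C9-N7 forms, joining the methylene end to the imine nitrogen. Which bonds are gone? As drawn, none breaks outright: C2-N7 drops to a single bond, and the link from C4 to N6 is drawn as a double bond on the right. What has become of the formal charges? The right side carries none. C2 is drawn there as a stereocentre, with one configuration given. Everything here is at B3LYP-D3(BJ)/def2-SVP in the gas phase, the geometries and harmonic frequencies too; a reaction energy here is the product side's energy less the reactant side's, taken between the separate, relaxed molecules of the two sides; in this class two molecules become one; each species counts as an ideal gas at 1 atm, 298.15 K. This step has an electronic reaction energy of -63.1 kcal/mol; in free energy it stands at -43.3 kcal/mol: a correction of +19.8 kcal/mol. +15.4 kcal/mol is the entropy term by itself: two freely moving molecules have become one, which trades translation and rotation for vibration; zero-point energy and thermal enthalpy make up the other +4.4 kcal/mol of the correction. Over 22,021 computed steps of every class in which two molecules become one (up to 28 non-hydrogen atoms), the median of the corrections is +18.1 kcal/mol and four in five fall between +16.1 kcal/mol and +19.7 kcal/mol; so a step of no known class is estimated by its electronic reaction energy plus 18.1 kcal/mol, with 2.0 kcal/mol as the margin. The margin is too narrow for some kinds of joining, though, whose correction is only about 15 kcal/mol. For the 45 steps counted in this class alone the correction has a median of +19.3 kcal/mol and spans +18.7 kcal/mol to +20.1 kcal/mol in four cases of five; this step's own correction lies inside that range. The class's rule gives a further step's reaction energy in free energy as its electronic reaction energy plus 19.3 kcal/mol, give or take 0.8 kcal/mol, that range's farthest reach from its median; both margins are on the correction between the two kinds of energy, neither on the level's own error. For this step the count of molecules alone leads to -45.0 kcal/mol, the calculation to -43.3 kcal/mol: a gap of 1.7 kcal/mol, inside the count's margin of 2.0 kcal/mol. With the class's median instead, -63.1 kcal/mol plus 19.3 kcal/mol makes -43.8 kcal/mol, 0.5 kcal/mol away from the computed -43.3 kcal/mol, inside the class's margin of 0.8 kcal/mol; on this step the class's rule is the closer of the two.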